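How does the open chain close to a ring in `C[C:7](=[CH2:3])/[CH:1]=[CH:4]\N>>C[C:7]1=[CH:1][CH:4](N)[CH2:3]1`, and what does the path look like on the way there?

Let us take it slowly and start with the bonds that have to be made and broken. One bond forms: C4-C3, joining the two ends of the carbon chain. No bond breaks outright. The other three bonds change their order. C7-C3 drops to a single bond. C1-C4 drops to a single bond. C7-C1 rises to a double bond.

Now walk along the drawing on the left, atom by atom. C3 is a methylene end with two hydrogens. C7 carries the methyl group. C1 carries one hydrogen. C4 carries one hydrogen and the amino group. These four carbons stand in a row, with double bonds at the two ends of the row and a single bond in the middle.

Then walk along the drawing on the right. The same four carbons now make a four-membered ring: C7 is joined to C1, C1 to C4, C4 to C3, and C3 back to C7. The methyl group stays on C7, and the nitrogen stays on C4. The left side has two double bonds and the right side has one, between C7 and C1. C4 and C3 are the two atoms that gain a new neighbour, and each gains the other.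

That leaves several things open, and the structures alone cannot settle them. Where on the path does the transition state lie? How high does it stand? Does the path pause at an intermediate? And how do the two ends of the path compare in energy?

One convention holds for all that comes: unless something else is named, an energy here is an electronic energy at B3LYP-D3(BJ)/def2-SVP in the gas phase, and a barrier is counted from the minimum at the reactant end of the path. Likewise, by bond order is meant the Wiberg bond order in the IAO basis.

We follow the path from the chain towards the ring. The atoms to watch are C4 and C3, with the distance between them and the bond order of the new bond. Computed along the path, at 27% of the stretch of the path in which the bonds change the electronic energy at B3LYP-D3(BJ)/def2-SVP in the gas phase is 49.2 kcal/mol above the minimum at the reactant end of the path, with C4-C3 at 2.36 Å (bond order 0.30).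

Now for the top of the path. Where does it lie? The transition state lies at 50% of the stretch of the path in which the bonds change. Judged by how far the bond changes have come, the transition state is central.

How high is that point? The computed step faces a barrier in electronic energy above the minimum at the reactant end of the path at B3LYP-D3(BJ)/def2-SVP in the gas phase that comes to 56.7 kcal/mol. Beside it stands a barrier in electronic energy above the minimum at the reactant end of the path at ωB97M-V/def2-TZVP//B3LYP-D3(BJ)/def2-SVP in the gas phase that comes to 56.7 kcal/mol.

And does the path pause anywhere on the way? The path has a single stage.

Go on along the path towards the ring, and look once again at the distance between C4 and C3 and at the bond order of the new bond. In the calculation, at 94% of the stretch of the path in which the bonds change the electronic energy at B3LYP-D3(BJ)/def2-SVP in the gas phase is 33.8 kcal/mol above the minimum at the reactant end of the path, with C4-C3 at 1.82 Å (bond order 0.90).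

The point at 94% of that stretch is not the path's end: its energy stands 18.1 kcal/mol above the minimum at the product end of the path. The calculation finds a 15.7 kcal/mol reaction energy in electronic energy between the minima at the two ends of the path at B3LYP-D3(BJ)/def2-SVP in the gas phase.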